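How far along its path does the saddle point of this step lie, and where does that place the step among the others of its class?

At the reactant end of the path, before any bond has started to change, the molecule is the open-chain alpha-diazoimine `COC(=O)C(/C=N/c1cccc([N+](=O)[O-])c1)=[N+]=[N-]`, and the whole step as drawn is `COC(=O)[C:9](/[CH:2]=[N:7]/c1cccc([N+](=O)[O-])c1)=[N+:1]=[N-:6]>>COC(=O)[c:9]1[cH:2][n:7](-c2cccc([N+](=O)[O-])c2)[n:6][n:1]1`. The step drawn here, read from left to right, is a ring closure of an alpha-diazoimine to a 1,2,3-triazole.

The reactant is a single molecule, and both ends of the new bond lie within it. Its reacting chain has five atoms: it runs from the terminal diazo nitrogen N6 through N1 to C9, on to C2, and then to the imine nitrogen N7. As drawn, N1 carries a formal positive charge and N6 a formal negative charge. C9 is the diazo carbon, and it bears the methyl ester group through the carbonyl carbon of that ester. C2 is the imine carbon; it bears one hydrogen and is bonded to C9. N7 bears a nitrophenyl ring, with the nitro group meta to the ring carbon attached to N7. N1 and N6 bear no substituent.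

The two ends of the chain are N6 and N7, and these are the atoms that must join. N7-N6 forms as the one new bond, and it closes the ring. The product `COC(=O)[c:9]1[cH:2][n:7](-c2cccc([N+](=O)[O-])c2)[n:6][n:1]1` has a five-membered ring of C9, C2, N7, N6 and N1. No bond breaks in the drawn step. In a Kekulé drawing of the triazole, C2-C9 rises to a double bond, and N7-C2 and N1-C9 each drop to a single bond. N1-N6 is drawn as a double bond in the reactant and in that Kekulé drawing. The formal charges of the diazo group are absent from the drawn product. The substituents keep their places: the methyl ester group on C9, the hydrogen on C2 and the nitrophenyl ring on N7, which now has three neighbours, namely C2, N6 and the ring carbon. How far has N7-N6 come at the saddle point, and how does this step stand beside the others of its class?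

Counted from the minimum at the reactant end of the path, the energies are electronic, at B3LYP-D3(BJ)/def2-SVP in the gas phase; how far a bond has come is measured by the share made of its change in Wiberg bond order from end to end of the path. The step has a barrier of 7.9 kcal/mol and a reaction energy of -12.0 kcal/mol. The saddle point in numbers: N7-N6 2.20 Å (bond order 0.33). There the forming bond has come 25% of its way; in its class, 54 steps computed alike, the median is 20% and eight of ten lie between 16% and 23%: this step lies over the upper end of that span. Cut in two at their median reaction energy, -22.4 kcal/mol, these steps part so: the more downhill half has its saddle points at a median of 19%, the other half at 21%: in this class the bonds have come less far at the saddle points of the more downhill steps; this step is of the less downhill half. Three classes, computed alike and ordered by their median reaction energies, each with that median and, behind it, the median of how far the bonds have come at its saddle points: 273 steps of the kind a 1,3-dipolar cycloaddition of a nitrile imine to an alkene: -56.0 kcal/mol, 23%; this step's own class, 54 steps: -22.4 kcal/mol, 20%; 74 steps of the kind a loss of dinitrogen from a 2,5-disubstituted tetrazole to a nitrile imine: +20.4 kcal/mol, 68%. Within 4 points of the median of this step's class: there lie eight of ten or more of its steps, and so much a next step of the class has to allow for; less far the more downhill that next step is.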